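Notes to self, starting from the drawing: `COc1cccc([C:8]2=[CH:5][C@@H:1]3O[C@H:2]2[CH:4]=[CH:7]3)c1>>COc1cccc(-[c:8]2[cH:5][cH:1]o[cH:2]2)c1.[CH:7]#[CH:4]`. C8 carries the aryl ring, whose methoxy group stands meta to the link, and C8 is double-bonded to C5. C1 and C2 are the two bridgehead carbons, each bonded to the bridging oxygen. C5 is bonded to C1, and C8 is bonded to C2. The other bridge is the double bond C4-C7, with C4 on C2 and C7 on C1. So the aryl group sits right next to bridgehead C2, and C1 has ring atoms and a hydrogen as its neighbours. Comparing the two sides, C1-C7 and C2-C4 are the two bonds that break. C4 and C7 leave as the alkyne, and the ring of oxygen, C1, C5, C8 and C2 remains as the furan.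

As drawn, from left to right, this step is a retro-Diels-Alder loss of an alkyne from a 7-oxanorbornadiene to a furan.

How high does the saddle point of this step lie? And when someone says "the barrier", which number do they mean, given that one saddle point can be quoted in several ways? Before any number, the convention: energies are given in electronic energy at ωB97M-V/def2-TZVP//B3LYP-D3(BJ)/def2-SVP in the gas phase, unless something else is named, and a barrier is counted from the reactant at its lowest located minimum. Bare electronic energy is the place to begin. For this step the calculation finds a barrier in electronic energy above the reactant at its lowest located minimum at ωB97M-V/def2-TZVP//B3LYP-D3(BJ)/def2-SVP in the gas phase that comes to 41.9 kcal/mol.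

Zero-point energy comes next on the ladder. Here the step shows a barrier in electronic energy with zero-point energy above the reactant at its lowest located minimum at ωB97M-V/def2-TZVP//B3LYP-D3(BJ)/def2-SVP in the gas phase that comes to 38.7 kcal/mol. Enthalpy is the next rung. The step carries a barrier in enthalpy above the reactant at its lowest located minimum at ωB97M-V/def2-TZVP//B3LYP-D3(BJ)/def2-SVP in the gas phase that comes to 39.3 kcal/mol.

Then comes the quantity that usually gets quoted as the barrier. The free energy of activation is the difference in free energy between the transition state and the reactant at a given temperature and standard state. For this saddle point the calculation has a barrier in free energy (harmonic, 1 atm) above the reactant at its lowest located minimum at ωB97M-V/def2-TZVP//B3LYP-D3(BJ)/def2-SVP in the gas phase that comes to 38.1 kcal/mol. The low modes are the next thing to vary. Their other treatment yields a barrier in free energy (low modes after Grimme, 1 atm) above the reactant at its lowest located minimum at ωB97M-V/def2-TZVP//B3LYP-D3(BJ)/def2-SVP in the gas phase that comes to 38.2 kcal/mol.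

Last comes the standard state. Keeping the harmonic modes, the step has a barrier in free energy (harmonic, 1 M) above the reactant at its lowest located minimum at ωB97M-V/def2-TZVP//B3LYP-D3(BJ)/def2-SVP in the gas phase that comes to 38.1 kcal/mol. With the Grimme low modes it has a barrier in free energy (low modes after Grimme, 1 M) above the reactant at its lowest located minimum at ωB97M-V/def2-TZVP//B3LYP-D3(BJ)/def2-SVP in the gas phase that comes to 38.2 kcal/mol.

Where does the step lead? The path shows a 12.7 kcal/mol reaction energy in electronic energy between the minima at the two ends of the path at ωB97M-V/def2-TZVP//B3LYP-D3(BJ)/def2-SVP in the gas phase. It also shows an 11.0 kcal/mol reaction energy in electronic energy between the minima at the two ends of the path at B3LYP-D3(BJ)/def2-SVP in the gas phase.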